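A: `[H]/N=C(/C#N)O[CH:8]=[O:10]>>[H]/N=C(/C#N)[O+]=[C-:8][OH:10]` is the first reaction, `C/[C:5](O)=[C:4](\N)[CH:9]=[O:3]>>C[C:5]1(O)[CH:9]2[O:3][C:4]21N` the second reaction. If each barrier is followed from electronic energy all the way to free energy, do the two keep their order and their distance from one another?

B: Let us leave that open until the drawings have been read. Start with the first reaction. What is its reactant?

A: `[H]/N=C(/C#N)O[CH:8]=[O:10]` is an open chain. At one end stands an imine nitrogen with its hydrogen, double-bonded to a carbon that also carries a cyano group and an oxygen. That oxygen links the imine carbon to a formyl group, in which C8 holds H8 and is double-bonded to O10.

B: Which of those atoms take part?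

A: The three atoms of the formyl group. C8-H8 breaks and O10-H8 forms: H8 leaves the carbon for the oxygen next to it. C8-O10 drops to a single bond. One bond forms and one breaks. The reacting atoms C8, H8 and O10 form a ring of three atoms at the transition state.

B: What does the product have that the reactant lacked?

A: `[H]/N=C(/C#N)[O+]=[C-:8][OH:10]` has a hydroxy group, O10 with the former H8, where the carbonyl oxygen was. C8 has given up its hydrogen and is drawn with a formal negative charge. The linking oxygen is now drawn double-bonded to C8 and bears a formal positive charge. The imine and the cyano group are drawn unchanged.

B: Now the second reaction.

A: `C/[C:5](O)=[C:4](\N)[CH:9]=[O:3]` is an open chain too, built round a carbon-carbon double bond between C5 and C4. C5 carries a methyl group and a hydroxy group. C4 carries an amino group and a formyl group, whose carbon is C9 and whose oxygen is O3.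

B: Which bonds change there?

A: C5-C9 forms and C4-O3 forms. C5-C4 drops to a single bond, and C9-O3 drops to a single bond. Two bonds form and none breaks. The reacting atoms C5, C4, C9 and O3 form a ring of four atoms at the transition state.

B: And at the end?

A: `C[C:5]1(O)[CH:9]2[O:3][C:4]21N` is bicyclic. One ring of three atoms is all carbon: C5, C9 and C4. The other ring of three atoms holds C9, O3 and C4. The two rings share the edge between C9 and C4, two atoms that were already bonded in the reactant. Both double bonds of the reactant are gone. The methyl and hydroxy groups stay on C5, the amino group on C4.

B: Where are the two alike, read off the drawings?

A: Each reactant is an open chain with a formyl group, and in each the carbonyl double bond of that group ends up drawn single. Each product holds every atom of its reactant.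

B: And where do they part?

A: One product stays a chain and is drawn with two formal charges. The other closes two rings and is drawn with none. One chain has an imine and a cyano group, the other an amino group, a hydroxy group and a methyl group. In one a hydrogen changes its place, in the other every hydrogen keeps its atom.

B: Which of these points do we carry over to the energies?

A: Among them, one or more of the bonds that form or break in the first reaction end at a hydrogen atom, in the second reaction none does; both start from one molecule and end as one. The drawings differ in much else.

B: Then the convention, and each barrier kind by kind.

A: All barriers here stand at ωB97M-V/def2-TZVP on geometries from B3LYP-D3(BJ)/def2-SVP in the gas phase; each barrier is counted from the minimum at the reactant end of the path. Zero-point and thermal terms come from the frequencies at B3LYP-D3(BJ)/def2-SVP, at 298.15 K. The barrier of the first reaction, kind by kind, in kcal/mol: 79.3 (electronic energy), 75.2 (with zero-point energy), 75.3 (enthalpy), 75.2 (free energy, harmonic, 1 atm), 75.2 (free energy, low modes after Grimme, 1 M). The barrier of the second reaction, kind by kind, in kcal/mol: 78.2 (electronic energy), 76.7 (with zero-point energy), 76.3 (enthalpy), 77.3 (free energy, harmonic, 1 atm), 77.2 (free energy, low modes after Grimme, 1 M).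

B: What does zero-point energy do to each barrier?

A: In the calculation, zero-point energy shifts the first reaction's barrier by -4.1 kcal/mol and the second reaction's by -1.5 kcal/mol; 2.6 kcal/mol lies between the two steps, and the lower one is the first reaction's.

B: And the step from enthalpy to free energy?

A: There, going from enthalpy to free energy (harmonic, 1 atm) moves the second reaction's barrier by +1.0 kcal/mol and the first reaction's by -0.1 kcal/mol: the second reaction's step is the higher by 1.1 kcal/mol.

B: What of the change of standard state in the fifth kind of energy?

A: From 1 atm to 1 M neither free-energy barrier moves: in each reaction one species becomes one saddle point.

B: How do the two zero-point steps sit among other computed reactions of their kinds?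

A: Taking the hydrogen shift, -4.1 kcal/mol is the first reaction's zero-point step; the 2,900 computed reactions from one molecule with a hydrogen among the atoms whose bonds form or break have a median of -3.7 kcal/mol, with the first tenth at -5.5 kcal/mol and the last at -2.6 kcal/mol: it lies between the two tenths. On the other side, among the 4,051 computed reactions from one molecule with no hydrogen among the atoms whose bonds form or break the zero-point step has a median of -1.8 kcal/mol and its first and last tenth at -3.3 kcal/mol and -0.8 kcal/mol: the second reaction's, -1.5 kcal/mol, lies between these two tenths.

B: Back to the opening question: where do the two barriers stand at either end of the way?

A: Computed end to end, the first reaction's barrier is the higher by 1.1 kcal/mol in electronic energy and the lower by 2.0 kcal/mol in free energy (low modes after Grimme, 1 M): the two have changed places.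

B: Among pairs of this kind, how often does the zero-point step fall this way round?

A: Here, as in 81 of 100 pairs of this kind, the reaction with a hydrogen among the atoms whose bonds form or break has the lower zero-point step.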